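A: Both paths start from `c1ccc([C:9]([S:5][CH2:2][CH:4]=[CH2:7])=[CH2:1])nc1` and both end at `c1ccc([C:9](=[S:5])[CH2:1][CH2:7][CH:4]=[CH2:2])nc1`. Read the reactant as a chain of six atoms: C1, C9, S5, C2, C4, C7. C1 is a terminal methylene on C9, C9 also bears the pyridine ring, S5 links C9 to a three-carbon arm, and that arm ends in C7.

B: Then what has to change?

A: The two ends of the chain, C1 and C7, join: C1-C7 forms. The middle bond of the chain, S5-C2, breaks. In the same step C9-S5 rises to a double bond and C2-C4 rises to a double bond, while C1-C9 and C4-C7 each drop to a single bond. The whole reaction is written `c1ccc([C:9]([S:5][CH2:2][CH:4]=[CH2:7])=[CH2:1])nc1>>c1ccc([C:9](=[S:5])[CH2:1][CH2:7][CH:4]=[CH2:2])nc1`.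

B: So the sulfur ends up on C9 alone, and the chain in the product runs from C9 through C1, C7 and C4 to C2, a new terminal methylene. Where then is the fork, if each path makes and breaks those very bonds?

A: In the shape of the transition state. The reacting atoms form a ring of six atoms on both paths. One path goes by a chair, the other by a boat.

B: That leaves questions. How long are C1-C7 and S5-C2 at each saddle point? How high is the barrier on each path? And what goes with the barrier?

A: Begin with the chair. The optimised structure has 2.09 Å for C1-C7 and 2.28 Å for S5-C2 at the chair transition state. By bond order is meant the Wiberg bond order in the IAO basis, at B3LYP-D3(BJ)/def2-SVP. On that scale, C1-C7 has covered 46% of the way to its product bond order at the chair transition state, and S5-C2 has covered 47% of the way to its product bond order.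

B: Are those two bonds level with each other?

A: Yes: at the chair transition state, S5-C2 and C1-C7 are about equally far along.

B: And the boat?

A: Here the calculation has 2.21 Å for C1-C7 and 2.41 Å for S5-C2 at the boat transition state. On the same scale, C1-C7 has covered 39% of the way to its product bond order, and S5-C2 has covered 56% of the way to its product bond order.

B: Where do the two saddle points sit along their paths?

A: The transition state is central in both paths.

B: Now the energies. What is the convention?

A: Unless something else is named, an energy here is an electronic energy at ωB97M-V/def2-TZVP on geometries from B3LYP-D3(BJ)/def2-SVP in the gas phase, and a barrier is counted from the reactant at its lowest located minimum.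

B: Reactant and product are the same on both paths. What does the overall change come to?

A: The reaction energy in electronic energy between the separate, relaxed molecules of the two sides at ωB97M-V/def2-TZVP//B3LYP-D3(BJ)/def2-SVP in the gas phase on the boat path, -4.1 kcal/mol, and that on the chair path, -4.2 kcal/mol, are about the same.

B: And the barriers?

A: In the calculation, going from the boat path to the chair path lowers the barrier in electronic energy above the reactant at its lowest located minimum at ωB97M-V/def2-TZVP//B3LYP-D3(BJ)/def2-SVP in the gas phase by 7.6 kcal/mol, from 29.8 kcal/mol to 22.2 kcal/mol.

B: What is the verdict on the two?

A: The chair path is favoured over the boat path, of the paths computed.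

B: Is there a second pair of barriers to set beside these?

A: Yes, and the barrier in electronic energy above the reactant at its lowest located minimum at B3LYP-D3(BJ)/def2-SVP in the gas phase on the boat path, 21.6 kcal/mol, is higher than that on the chair path, 15.7 kcal/mol.

B: What sets the two saddle points apart? Take the forming bond.

A: C1-C7 at the boat transition state, 2.21 Å, is longer than that bond at the chair transition state, 2.09 Å, and the share of its change in bond order that C1-C7 has made at the chair transition state, 46%, is larger than that at the boat transition state, 39%.

B: The breaking bond?

A: The share of its change in bond order that S5-C2 has made at the chair transition state, 47%, is smaller than that at the boat transition state, 56%, and S5-C2 at the chair transition state, 2.28 Å, is shorter than that bond at the boat transition state, 2.41 Å.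

B: Does the S5-C2 distance at the transition state go along with the barrier?

A: In this pair the lower barrier in electronic energy above the reactant at its lowest located minimum at ωB97M-V/def2-TZVP//B3LYP-D3(BJ)/def2-SVP in the gas phase goes with the shorter S5-C2 distance at the transition state.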